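The question: for the step `C[C@H:1]1[CH2:7][C:9](Oc2ccccc2)=[N:4]1>>C/[CH:1]=[N:4]/[C:9](Oc1ccccc1)=[CH2:7]`, which bonds change, where on the path does the transition state lie, how high is the barrier, and do the bonds change together or one after the other?

At the reactant end of the path stands `C[C@H:1]1[CH2:7][C:9](Oc2ccccc2)=[N:4]1`. Besides the phenyl ring, this molecule holds a four-membered ring of three carbons and one nitrogen. Going round that ring, C1 carries the methyl group and one hydrogen, C7 is a methylene carbon joined to C1 and C9, C9 carries the phenoxy group and has a double bond to N4, and N4 is joined to C1. At the product end stands `[CH2:7]=[C:9](/[N:4]=[CH:1]/C)Oc1ccccc1`, an open chain with no four-membered ring. Its atoms run in the order C1, N4, C9, C7, and C7 is now a terminal methylene carbon with C9 as its one heavy neighbour.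

Comparing the two drawings gives the bond changes. C7-C1 breaks. C7-C9 rises to a double bond. N4-C1 rises to a double bond. C9-N4 drops to a single bond. No bond forms between atoms that were apart in the reactant. C7-C9, N4-C1 and C9-N4 all exist on both sides as drawn. No hydrogen changes its place: C7 keeps two and C1 keeps one. The methyl group stays on C1 and the phenoxy group stays on C9. C9 keeps three neighbours, and N4 keeps two.

The step drawn here, read from left to right, is a four-electron ring opening of a 1-azetine.

The drawings leave the rest open. How far has the breaking bond stretched at given points of the path? Where does the summit lie, and how high is it? Do the four bond changes run in one stage or in several?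

Barriers are counted from the minimum at the reactant end of the path; unless something else is named they are given in electronic energy, in the gas phase, at B3LYP-D3(BJ)/def2-SVP. The bond orders are of Wiberg's kind, in the IAO basis.

The atoms to look at are C7 and C1, the pair whose bond breaks. On the climb, 26% into the stretch of the path in which the bonds change, the electronic energy at B3LYP-D3(BJ)/def2-SVP in the gas phase stands at 30.7 kcal/mol above the minimum at the reactant end of the path; C7-C1 is 2.03 Å long (bond order 0.73).

The next thing to locate is the summit. The transition state comes at 39% of the stretch of the path in which the bonds change. The saddle point carries a barrier of 33.8 kcal/mol in electronic energy above the minimum at the reactant end of the path at B3LYP-D3(BJ)/def2-SVP in the gas phase. Beside it stands a barrier of 37.1 kcal/mol in electronic energy above the minimum at the reactant end of the path at ωB97M-V/def2-TZVP//B3LYP-D3(BJ)/def2-SVP in the gas phase.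

How does this position read in terms of the bond changes? Judged by how far the bond changes have come, the transition state is central.

And do the bonds change together or one after the other? Along the path the bonds change in one stage. For the breaking bond, C7-C1 is half changed at 40% of the stretch of the path in which the bonds change.

The same pair of atoms is worth a second look beyond the summit. There, 50% into the stretch of the path in which the bonds change, the electronic energy at B3LYP-D3(BJ)/def2-SVP in the gas phase stands at 31.8 kcal/mol above the minimum at the reactant end of the path; C7-C1 is 2.27 Å long (bond order 0.37).

The point at 50% of that stretch is not the path's end: its energy stands 31.6 kcal/mol above the minimum at the product end of the path. The step has a 0.2 kcal/mol reaction energy in electronic energy between the minima at the two ends of the path at B3LYP-D3(BJ)/def2-SVP in the gas phase.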